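In the diene `[CH2:8]=[C:3](C)[C:7](=[CH2:2])F` a methyl group sits on C3 and a fluorine on C7, the two inner carbons, while C8 and C2 are unsubstituted methylene ends. In the aldehyde `[O:6]=[CH:9]C1CC1` the carbonyl carbon C9 carries a cyclopropyl ring and a hydrogen. The new bonds C8-C9 and C2-O6 close a dihydropyran, `C[C:3]1=[C:7](F)[CH2:2][O:6][C@@H:9](C2CC2)[CH2:8]1`, with a stereocentre at C9. Inside the diene C3-C7 rises to a double bond, while C3-C8, C2-C7 and the aldehyde's C9-O6 drop to single bonds.

The forecaster reasoned that a plain aldehyde without an acid on its oxygen would be only a weak acceptor. It thought that the inductive pull of fluorine would dampen the diene. The forecaster judged that the cyclopropyl group would feed some electron density to C9, and it reasoned that the barrier would fall in the range of thermal carbonyl cycloadditions. For the reaction energy it expected a release of energy from trading two pi bonds for two sigma bonds, but it expected that release to stay below that of an all-carbon case since a carbonyl pi bond would be costly to give up.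

A convention comes before any energy: what follows is electronic energy at ωB97M-V/def2-TZVP on geometries from B3LYP-D3(BJ)/def2-SVP in the gas phase wherever nothing else is named, with each barrier counted from the separated molecules. For the endo saddle point, in which the reacting atoms form a ring of six, the calculation gives a barrier of 30.5 kcal/mol in electronic energy above the separated molecules at ωB97M-V/def2-TZVP//B3LYP-D3(BJ)/def2-SVP in the gas phase. The blind forecast of 26.0 kcal/mol for the barrier in electronic energy above the separated molecules at ωB97M-V/def2-TZVP//B3LYP-D3(BJ)/def2-SVP in the gas phase came out 4.5 kcal/mol too low. The product side lies at a reaction energy of -23.6 kcal/mol in electronic energy between the separate, relaxed molecules of the two sides at ωB97M-V/def2-TZVP//B3LYP-D3(BJ)/def2-SVP in the gas phase. On this second quantity, the blind forecast of -17.0 kcal/mol for the reaction energy in electronic energy between the separate, relaxed molecules of the two sides at ωB97M-V/def2-TZVP//B3LYP-D3(BJ)/def2-SVP in the gas phase came out 6.6 kcal/mol too high.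

The same saddle point can be quoted in other kinds of energy. With vibrations included, going from electronic energy to electronic energy with zero-point energy at B3LYP-D3(BJ)/def2-SVP in the gas phase raises the barrier, counted from the separated molecules, by 1.2 kcal/mol. Next, going from electronic energy to enthalpy at B3LYP-D3(BJ)/def2-SVP in the gas phase moves the barrier, counted from the separated molecules, by 0.6 kcal/mol, which counts as about the same. The free energy comes out as a barrier of 44.5 kcal/mol in free energy (harmonic, 1 atm) above the separated molecules at ωB97M-V/def2-TZVP//B3LYP-D3(BJ)/def2-SVP in the gas phase. With the other treatment of the low modes one obtains a barrier of 45.1 kcal/mol in free energy (low modes after Grimme, 1 atm) above the separated molecules at ωB97M-V/def2-TZVP//B3LYP-D3(BJ)/def2-SVP in the gas phase. The standard state of a free energy names the reference pressure or concentration at which every species is counted, and for dissolved species it is a concentration of one mole per litre. In that standard state the result is a barrier of 42.6 kcal/mol in free energy (harmonic, 1 M) above the separated molecules at ωB97M-V/def2-TZVP//B3LYP-D3(BJ)/def2-SVP in the gas phase.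

The level of theory is the remaining variable: on the geometries optimised at B3LYP-D3(BJ)/def2-SVP, the saddle point's and those of the minima on both sides, the barrier in electronic energy above the separated molecules in the gas phase comes to 25.4 kcal/mol at B3LYP-D3(BJ)/def2-SVP, 28.2 kcal/mol at M06-2X/6-31G(d), 31.1 kcal/mol at M06-2X/def2-TZVP, 28.0 kcal/mol at ωB97X-D/def2-SVP and 30.5 kcal/mol at ωB97M-V/def2-TZVP.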